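Faced with `COC(=O)[c:8]1c(=O)o[cH:4][cH:6][cH:5]1.CS/[CH:9]=[CH:7]/C>>COC(=O)[C@@:8]12C(=O)O[C@@H:4]([CH:6]=[CH:5]1)[C@H:7](C)[C@H:9]2SC`, the forecaster thought of the pyrone ring as a four-carbon unit ending in C4 and C8, with C7 and C9 as the two-carbon unit that would bridge those ends. As drawn, from left to right, this step is a Diels-Alder reaction of a 2-pyrone with an alkene. Partner A is `COC(=O)[c:8]1[cH:5][cH:6][cH:4]oc1=O`, which bears C4, C5, C6 and C8, and partner B is `C/[CH:7]=[CH:9]/SC`, which bears C7 and C9. Partner A is a six-membered ring with one oxygen in it. That ring oxygen is bonded to C4 and to the lactone carbonyl carbon, the carbonyl carbon is bonded to C8, and the chain C8, C5, C6, C4 completes the ring. C8 also carries the ester group. Partner B is a two-carbon alkene with a methylthio group on C9 and a methyl group on C7. As drawn, C8-C9 and C4-C7 form as new bonds, C5-C6 gains double-bond character, and C9-C7 drops to a single bond.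

The forecaster reasoned that the lactone carbonyl and the ester group pulled electron density out of the ring. It judged that the substituents on the alkene made it electron-rich, so that the alkene would give electrons and the ring would accept them. The forecaster reasoned that a sulfur lone pair could stabilise positive character left at C9, and it concluded that C7 would be the nucleophilic end of partner B. In the forecaster's view, C4 was the ring carbon best able to accept electron density. The forecaster inferred that C4-C7 should lead. It thought that the quaternary carbon bearing the ester group would stretch C8-C9 further. It pictured an uneven transition state. The forecaster expected help for the barrier from the ester group and the sulfur, and it expected a cost from the loss of the stabilisation of the pyrone ring and from the new quaternary centre. The forecaster judged that a step releasing energy, with its leading bond only partly formed, would have a central transition state.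

The frontier orbitals of the separate partners come into the calculation as follows: partner A has the HOMO of partner A at -6.9 eV at B3LYP-D3(BJ)/def2-SVP and the LUMO of partner A at -2.5 eV at B3LYP-D3(BJ)/def2-SVP, and partner B has the HOMO of partner B at -5.7 eV at B3LYP-D3(BJ)/def2-SVP and the LUMO of partner B at 0.2 eV at B3LYP-D3(BJ)/def2-SVP. The gap from the HOMO of partner A to the LUMO of partner B at B3LYP-D3(BJ)/def2-SVP, 7.1 eV, is larger than the gap from the HOMO of partner B to the LUMO of partner A at B3LYP-D3(BJ)/def2-SVP, 3.2 eV.

What does the path look like? The path runs in one stage, and its transition state has a single imaginary frequency of 440i cm-1. How long are the two forming bonds there? The optimised structure has C8-C9 at 2.76 Å at the transition state. The forecast of 2.75 Å for C8-C9 was 0.01 Å too short, which counts as a hit. Its partner bond stands at C4-C7 at 1.91 Å. The forecast of 2.15 Å for C4-C7 was 0.24 Å too long. The finished bicycle has C8-C9 at 1.57 Å at the product end of the path and C4-C7 at 1.55 Å.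

How far have the bonds come? By bond order is meant the Wiberg bond order in the IAO basis, by charge the IAO charge, at B3LYP-D3(BJ)/def2-SVP. The forming bonds appear as C8-C9 with a bond order of 0.17 at the transition state and C4-C7 with a bond order of 0.55. Within the ring of partner A stand C5-C6 with a bond order of 1.53, C8-C5 with a bond order of 1.32 and C6-C4 with a bond order of 1.23, and partner B keeps C9-C7 with a bond order of 1.35. C8-C9 has covered 17% of the way to its product bond order, and C4-C7 has covered 56% of the way to its product bond order. On average the two forming bonds stand at 37% of their change in bond order. The blind forecast that the transition state would be central does not hold: this is an early transition state. In the motion across the saddle, of the stretching of the two forming bonds in the imaginary mode, C4-C7 makes up 91%.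

The energies remain. Energies are given in electronic energy at ωB97M-V/def2-TZVP//B3LYP-D3(BJ)/def2-SVP in the gas phase, unless something else is named, and a barrier is counted from the complex of the two partners. Reaching the transition state takes 24.8 kcal/mol of electronic energy to distort partner A into its transition-state shape at B3LYP-D3(BJ)/def2-SVP in the gas phase, and beside it stands 14.6 kcal/mol of electronic energy to distort partner B into its transition-state shape at B3LYP-D3(BJ)/def2-SVP in the gas phase. Against these the calculation sets an electronic interaction energy of -30.2 kcal/mol between the two distorted partners at the transition state at B3LYP-D3(BJ)/def2-SVP in the gas phase. The step as a whole comes to a -22.7 kcal/mol reaction energy in electronic energy between the minima at the two ends of the path at ωB97M-V/def2-TZVP//B3LYP-D3(BJ)/def2-SVP in the gas phase. For the climb, one figure is a 9.1 kcal/mol barrier in electronic energy above the separated molecules at B3LYP-D3(BJ)/def2-SVP in the gas phase. The main figure is a 23.5 kcal/mol barrier in electronic energy above the complex of the two partners at ωB97M-V/def2-TZVP//B3LYP-D3(BJ)/def2-SVP in the gas phase. The blind forecast of 21.0 kcal/mol for the barrier in electronic energy above the complex of the two partners at ωB97M-V/def2-TZVP//B3LYP-D3(BJ)/def2-SVP in the gas phase was 2.5 kcal/mol too low.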